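`CS/[CH:3]=[CH:4]/[CH:6]=[CH2:9].O=C/[CH:7]=[CH:1]/C(F)(F)F`

Let us put the bonds on the board. C9-C7 forms, and C3-C1 forms. C9-C6 drops to a single bond, C4-C3 drops to a single bond, and C7-C1 drops to a single bond. C6-C4 rises to a double bond.

Now the molecules that carry these atoms. The diene is `CS/[CH:3]=[CH:4]/[CH:6]=[CH2:9]`, with a methylthio group on C3 and a methylene end at C9. Its partner is `O=C/[CH:7]=[CH:1]/C(F)(F)F`, where C7 bears the aldehyde group and C1 bears the trifluoromethyl group. The product is `CS[C@@H:3]1[CH:4]=[CH:6][CH2:9][C@@H:7](C=O)[C@@H:1]1C(F)(F)F`, a cyclohexene in which C3, C1 and C7 stand next to one another, each with its own substituent.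

At the saddle point the reacting atoms form a ring of six atoms, the diene is s-cis, and the approach is exo. We have one set of optimised structures, the saddle point and the minima on both sides of it, and on them we evaluate the energy at several levels. As for our convention, the level is B3LYP-D3(BJ)/def2-SVP in the gas phase and the energies are given in electronic energy, unless something else is named; a barrier is counted from the separated molecules.

What do we want to know? How high is the barrier at the level of the geometries? And what does going to each of the other levels do to that number?

We take the shifts one by one, starting with the change of basis set alone: in electronic energy in the gas phase, the change from B3LYP-D3(BJ)/def2-SVP to B3LYP-D3(BJ)/def2-TZVP//B3LYP-D3(BJ)/def2-SVP raises the barrier, counted from the separated molecules, by 6.5 kcal/mol. We go on with the next triple-zeta level, where in electronic energy in the gas phase, the change from B3LYP-D3(BJ)/def2-SVP to M06-2X/def2-TZVP//B3LYP-D3(BJ)/def2-SVP raises the barrier, counted from the separated molecules, by 7.0 kcal/mol. For the third of that basis set, in electronic energy in the gas phase, the change from B3LYP-D3(BJ)/def2-SVP to ωB97M-V/def2-TZVP//B3LYP-D3(BJ)/def2-SVP raises the barrier, counted from the separated molecules, by 7.7 kcal/mol.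

Then we return to the basis set of the geometries with two other functionals. Here in electronic energy in the gas phase, the change from B3LYP-D3(BJ)/def2-SVP to PBE0-D3(BJ)/def2-SVP//B3LYP-D3(BJ)/def2-SVP lowers the barrier, counted from the separated molecules, by 1.9 kcal/mol. And finally, in electronic energy in the gas phase, the change from B3LYP-D3(BJ)/def2-SVP to ωB97X-D/def2-SVP//B3LYP-D3(BJ)/def2-SVP raises the barrier, counted from the separated molecules, by 4.5 kcal/mol.

With the shifts on the board we write the barriers themselves beside them: on the geometries optimised at B3LYP-D3(BJ)/def2-SVP, the saddle point's and those of the minima on both sides, the barrier in electronic energy above the separated molecules in the gas phase comes to 7.4 kcal/mol at B3LYP-D3(BJ)/def2-SVP, 13.9 kcal/mol at B3LYP-D3(BJ)/def2-TZVP, 14.4 kcal/mol at M06-2X/def2-TZVP, 5.5 kcal/mol at PBE0-D3(BJ)/def2-SVP, 15.1 kcal/mol at ωB97M-V/def2-TZVP and 11.9 kcal/mol at ωB97X-D/def2-SVP.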